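Exam question: for `O[C:5]1([OH:9])CC[CH2:4]1.N=[C:1]=[NH:3]>>[H]/N=[C:1](/[NH2:3])[CH2:4]CC[C:5](O)=[O:9]`, which bonds change, and what does the calculation give for the barrier of this step and for its class?

Answer: C4-C1 and N3-H9 have to be made, and C4-C5 and O9-H9 have to be broken. Steps of two public data sets, computed anew, with the same pattern of forming, breaking and order-changing bonds between the same elements make up its class.

One reactant, `O[C:5]1([OH:9])CC[CH2:4]1`, is a cyclobutane ring with two hydroxyl groups on one ring carbon, C5. One of these hydroxyl groups is made up of O9 and H9; the other is attached to C5 through an unlabelled oxygen and takes no part in the bond changes as drawn. C4 is a ring methylene carbon bonded directly to C5. It carries two hydrogens, and its other bond goes to an unlabelled ring methylene carbon. The other reactant, `N=[C:1]=[NH:3]`, is the parent carbodiimide: a central carbon, C1, has a double bond to each of two nitrogen atoms, N3 and an unlabelled one, and each nitrogen carries one hydrogen. Both reactants are neutral as drawn.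

The four-membered ring opens at C4-C5, the one ring bond that breaks. C4 becomes bonded to C1 through the new bond C4-C1. H9 passes from O9 to N3, so O9-H9 breaks and N3-H9 forms. C5-O9 rises to a double bond, and C1-N3 drops to a single bond. At the transition state the reacting atoms C4, C1, N3, H9, O9 and C5 form a ring of six atoms.

The product, `[H]/N=[C:1](/[NH2:3])[CH2:4]CC[C:5](=[O:9])O`, is one open chain: three methylene groups link a carboxylic acid group at C5 to an amidine group at C1, where N3 is now an amino nitrogen.

Electronic energies in the gas phase, barriers from the separated molecules; both levels on geometries from B3LYP-D3(BJ)/def2-SVP. This step's barrier reads 61.8 kcal/mol at B3LYP/def2-SVP and 55.7 kcal/mol at B3LYP-D3(BJ)/def2-SVP, a move by -6.1 kcal/mol. The class's own record, 130 steps computed alike: a median move of -6.7 kcal/mol, eight of ten from -8.1 kcal/mol to -5.5 kcal/mol: this step lies inside that span. The barrier at B3LYP/def2-SVP with the class's median added came within 1.4 kcal/mol of the barrier at B3LYP-D3(BJ)/def2-SVP in eight of ten or more of these steps: allow for as much on a next step of the class. This step's own sum, 55.1 kcal/mol, misses its barrier at B3LYP-D3(BJ)/def2-SVP by 0.6 kcal/mol: within the allowance; with nothing added the two barriers lie 6.1 kcal/mol apart; this step is one of the 130 steps counted.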